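Two bonds to keep track of, one made and one broken, in `C1COC(C[CH2:4][N+:5]#[C-:7])O1>>C1COC(C[CH2:4][C:7]#[N:5])O1`: C4-C7 forms and C4-N5 breaks.

As drawn, from left to right, this step is a rearrangement of an isocyanide to a nitrile.

Start with the reactant, `[C-]#[N+]CCC1OCCO1`. It is one molecule, with a chain of two methylene groups running from a ring to the isocyanide end. The ring has five members, three carbons and two oxygens, and it is a cyclic acetal: both oxygens are bonded to the same ring carbon, and that carbon also carries one hydrogen and the chain. The other two ring carbons are methylene groups that link the oxygens.

Now the reacting atoms. C4 is the chain methylene bonded to N5. Its other carbon neighbour is the second chain methylene, and that one is bonded to the acetal carbon. So C4 carries two hydrogens, the rest of the chain and N5. The ring oxygens are three bonds away from C4, through the chain. N5 bears the formal positive charge and has two neighbours, C4 and C7. C7 bears the formal negative charge, and N5 is its one neighbour: it carries no hydrogen and no other group. C7 and N5 are joined by a triple bond as drawn.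

Then the product, `[N:5]#[C:7][CH2:4]CC1OCCO1`. Along the chain the reactant runs C4, N5, C7; the product runs C4, C7, N5. C7 now stands between C4 and N5, and N5 is the terminal atom, with no group on it. The formal charges are gone from the drawing, and C7 and N5 are still joined by a triple bond, now as a cyano group at the end of the chain. C4 keeps both hydrogens and its methylene neighbour. The ring, the acetal hydrogen and the second chain methylene are drawn the same on both sides.

Reactant and product are isomers, with the same atoms in the same numbers. Both bonds that change share C4, and N5 and C7 are the two atoms it swaps between.

How far a bond has come means the share that it has made of its change in Wiberg bond order between the path's two ends; energies are electronic, at B3LYP-D3(BJ)/def2-SVP, in the gas phase, counted from the minimum at the reactant end of the path.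

43.5 kcal/mol is the barrier, -20.1 kcal/mol the reaction energy.

The saddle point has C4-C7 at 1.81 Å (bond order 0.54) and C4-N5 at 1.88 Å (bond order 0.44).

The 195 steps of its class, computed alike, have a median of 61% for how far the two forming and breaking bonds have come at the saddle point, and eight of ten lie between 53% and 62%; here it is 54% on the mean: this step lies at the lower edge of that span, within a point of its end.

Its class beside two others computed alike, in the order of their median reaction energies; each gives that median and the median of how far the bonds have come at the saddle points: an allylboration of an aldehyde, 67 steps: -36.4 kcal/mol, 38%; this step's class, 195 steps: -19.3 kcal/mol, 61%; a [2+2] cycloreversion of a beta-lactam to an alkene and an isocyanate, 34 steps: +13.8 kcal/mol, 66%.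

Eight of ten or more of the steps of this step's class keep within 8 points of its median; allow for as much on a next step of the class.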